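What could the forecaster see, and what was hidden from it? It saw the two drawn structures, the bonds that change, and the setting of the calculation; it saw no number. The reactant `[H]/N=[C:1]1\[NH:6][C:5]1(C)[CH:4](C)C` holds a ring of three atoms, C1, C5 and N6. C1 bears an imine nitrogen outside the ring, and C5 bears a methyl group and the isopropyl carbon C4. In the product `[H]/N=[C:1](/[C:5](C)=[N:6]/[H])[CH:4](C)C` the ring is open. Read off the drawings, C1-N6 breaks, C4-C5 breaks, C4-C1 forms, and C5-N6 rises to a double bond. The reacting atoms C1, C4, C5 and N6 make up a ring of four atoms at the saddle point.

What did the forecaster make of this? The forecaster reasoned that opening the small ring should help the shift of the isopropyl group. It thought, against that, that giving up two bonds for one new bond would be demanding. It reasoned that the product imine would bring only a small stabilisation, and it expected a barrier to suit. For the geometry, the forecaster pictured C4 bridging C5 and C1 almost evenly, with the forming bond expected to be only slightly the longer of the two. The forecaster inferred from this balance of partial bonds that the transition state would be central.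

What has to be known next is where C4 stands between its two carbon partners. The calculation gives a saddle point with C4-C1 at 2.29 Å and C4-C5 at 1.95 Å and C1-N6 at 2.36 Å at the transition state. A length alone does not say what share of a bond is left, and a scale is needed: by bond order is meant the Wiberg bond order in the IAO basis, by charge the IAO charge, at B3LYP-D3(BJ)/def2-SVP on the data set's geometries. On that scale the calculation gives C4-C1 with a bond order of 0.24 at the transition state, C4-C5 with a bond order of 0.47 and C1-N6 with a bond order of 0.18. How far has each bond come? On the migrating carbon: C4-C1 has made 25% of its change in bond order, and C4-C5 has made 51% of its change in bond order. On the ring bond: C1-N6 has made 85% of its change in bond order. For the fourth changing bond the calculation gives C5-N6 with a bond order of 1.41. How evenly do the changes run? The calculation gives a synchronicity of 0.71 at the transition state, and on average the three forming and breaking bonds stand at 53% of their change in bond order at the transition state.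

How high is the saddle point? An energy needs its convention stated beforehand: barriers are counted from the reactant as the data set optimised it on its own; unless something else is named they are given in electronic energy, in the gas phase, at B3LYP-D3/TZVP. The RGD1 data set gives the energies, at B3LYP-D3/TZVP; ours, on the set's geometries, are the bond orders and charges, at B3LYP-D3(BJ)/def2-SVP; the set assigned the saddle point to this reaction with a trained classifier, and it reports no path followed from it at a DFT level. The calculation gives a 60.7 kcal/mol barrier in electronic energy at B3LYP-D3/TZVP in the gas phase (above the reactant as the data set optimised it on its own). What does the ring opening return? The calculation gives a reaction energy in electronic energy at B3LYP-D3/TZVP in the gas phase (between the molecules of the two sides, each as the data set optimised it on its own) that comes to -22.6 kcal/mol. For the way back it gives a reverse barrier of 83.2 kcal/mol in electronic energy at B3LYP-D3/TZVP in the gas phase (above the product as the data set optimised it on its own).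

Now the verdicts, item by item. On the forming bond: the blind forecast of 2.10 Å for C4-C1 at the transition state was 0.19 Å too short. On the breaking carbon-carbon bond: the forecast of 2.00 Å for C4-C5 was 0.05 Å too long, which counts as a hit. On the look of the saddle point: the blind forecast that the transition state would be central holds: this is a central transition state. On the height: the blind forecast of 36.0 kcal/mol for the barrier in electronic energy at B3LYP-D3/TZVP in the gas phase (above the reactant as the data set optimised it on its own) was 24.7 kcal/mol too low.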